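You asked what it takes for the end ring to swing past the imidazole in this molecule: `c1c[cH:2][c:1](-[n:5]2[c:3](-[c:8]3[c:11]([F:10])ccc[c:7]3[F:6])[cH:4]nc2)c(Cl)c1`. A neural network potential named OrbMol v2 produced coordinates and energies. Start at the chlorine on the far benzene ring and walk inward. The carbon carrying that chlorine sits beside C1, with C2 on the other flank of C1, and C1 is bonded to N5 of the imidazole ring. From N5 the imidazole runs round through its carbon, its other nitrogen and C4 to C3, and there it ends its circuit, back at N5. C3 is bonded to C8 of the last benzene ring, the fluorinated one. C8-C3 is the moving part. What happens here is the passage of two joined aromatic rings through a common plane. Next to the axis, C7 bears a fluorine, C11 bears a fluorine, N5 bears an aryl ring and C4 bears a hydrogen. Now put your questions to the drawing. Which edge of the fluorinated ring meets which edge of the imidazole? How near do the rings come to sharing a plane? How tight do the passing contacts get? Does the axis bond itself stretch, does the angle at C3 give way, and does the chlorinated ring stay still meanwhile? What does the climb cost? Take the edges first, then watch the shape before the turn, at the saddle point and after the turn. At the saddle point C7 faces C4 and C11 faces N5. The angle between the two ring planes moves from about 60° through 4° at the saddle point to about 55°. The torsion C7-C8-C3-N5 is 175° in the transition state. Where C7 passes C4, F6···H4 closes to 2.10 Å at the saddle, and where C11 passes N5, F10···C1 closes to 2.55 Å at the transition state. C8-C3 goes from 1.47 Å through 1.48 Å at the saddle to 1.47 Å. The angle C8-C3-C4 reads 127° at the saddle, against 132° before the turn and 132° after the turn. N5-C1 turns as well on the way. Now for the energies. Counting starts at the starting minimum, in gas-phase electronic energy. The passage costs a climb of 8.4 kcal/mol to the saddle point. The barrier rests on one initial conformer. The end lies at 0.5 kcal/mol against the start, which counts as level. The potential imitates ωB97M-V/def2-TZVPD. Take one final look at the fluorinated ring. One ring is symmetric about the axis in the drawing, so a turn in the opposite sense brings equivalent atoms together; it was not computed.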